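The first thought on seeing the structures goes to what is joined to what in the reaction as drawn: `CCC[C:7]([CH:9]=[CH2:2])=[CH2:8].CO/[CH:1]=[CH:4]/C#N>>CCC[C:7]1=[CH:9][CH2:2][C@@H:1](OC)[C@H:4](C#N)[CH2:8]1`. As drawn, from left to right, this step is a Diels-Alder reaction. Partner A is `[CH2:2]=[CH:9][C:7](=[CH2:8])CCC`, which bears C2, C7, C8 and C9, and partner B is `CO/[CH:1]=[CH:4]/C#N`, which bears C1 and C4. The drawing fixes the bookkeeping. C2 and C8 are the two methylene ends of the four-carbon chain, and C7 carries the propyl group. C1 bears the methoxy group and C4 bears the cyano group. The bonds C2-C1 and C8-C4 form, and a six-membered ring closes. C9-C7 rises to a double bond. C2-C9, C7-C8 and C1-C4 each drop to a single bond. In the product the ring keeps one double bond, the propyl group stays on C7, and both groups of the alkene stay on their carbons.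

The forecaster reasoned that the methoxy group would donate through the double bond into the nitrile. That donation should soften the electrophilicity of the alkene. The propyl group was thought to be only a weak donor. The forecaster judged the joining of C8 to C4 and of C2 to C1 to be the less electronically matched pairing. A barrier somewhat above that of a simple diene with a simple acceptor alkene was expected from this. The two forming bonds were expected to be fairly similar in length. The methoxy group at C1 should leave C2-C1 slightly longer than C8-C4, while the thin, planar C4 should approach more closely. The forecaster concluded that the transition state would lie at a central position on the path.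

For the energies from here on, the setting, unless another is named: electronic energy, ωB97M-V/def2-TZVP//B3LYP-D3(BJ)/def2-SVP, the gas phase, with a barrier measured from the separated molecules. What do the frontier orbitals of the separated molecules look like? Partner A has the HOMO of partner A at -6.4 eV at B3LYP-D3(BJ)/def2-SVP and the LUMO of partner A at -0.9 eV at B3LYP-D3(BJ)/def2-SVP. Partner B has the HOMO of partner B at -7.0 eV at B3LYP-D3(BJ)/def2-SVP and the LUMO of partner B at -1.0 eV at B3LYP-D3(BJ)/def2-SVP. The gap from the HOMO of partner B to the LUMO of partner A at B3LYP-D3(BJ)/def2-SVP, 6.1 eV, is larger than the gap from the HOMO of partner A to the LUMO of partner B at B3LYP-D3(BJ)/def2-SVP, 5.4 eV.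

How high is the saddle point, and what does each partner pay to reach it? The calculation splits the climb into the cost of bringing each molecule into its shape at the saddle point and the energy between the two shapes once they meet. The electronic distortion energy of partner B at B3LYP-D3(BJ)/def2-SVP in the gas phase, 14.4 kcal/mol, is smaller than that of partner A, 22.9 kcal/mol. The remaining term is an electronic interaction energy of -17.5 kcal/mol between the two distorted partners at the transition state at B3LYP-D3(BJ)/def2-SVP in the gas phase. The 22.9 kcal/mol of electronic energy to distort partner A, the 14.4 kcal/mol of electronic energy to distort partner B and the electronic interaction energy of -17.5 kcal/mol between them add up to the barrier of 19.8 kcal/mol in electronic energy above the separated molecules at B3LYP-D3(BJ)/def2-SVP in the gas phase. The climb in the setting named above comes out as a 25.8 kcal/mol barrier in electronic energy above the separated molecules at ωB97M-V/def2-TZVP//B3LYP-D3(BJ)/def2-SVP in the gas phase. The blind forecast of 23.5 kcal/mol for the barrier in electronic energy above the separated molecules at ωB97M-V/def2-TZVP//B3LYP-D3(BJ)/def2-SVP in the gas phase came out 2.3 kcal/mol too low. The step as a whole carries a -42.1 kcal/mol reaction energy in electronic energy between the separate, relaxed molecules of the two sides at ωB97M-V/def2-TZVP//B3LYP-D3(BJ)/def2-SVP in the gas phase.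

The geometry of the saddle point comes next. Bond orders are Wiberg bond orders in the IAO basis and charges are IAO charges, at B3LYP-D3(BJ)/def2-SVP. Along the path the bonds change in one stage. The optimised saddle point has C2-C1 measuring 2.11 Å at the transition state. The forecast of 2.28 Å for C2-C1 came out 0.17 Å too long. At the other forming bond stands C8-C4 measuring 2.31 Å; the forecast of 2.20 Å for C8-C4 came out 0.11 Å too short, which counts as a hit. The guess that C2-C1 would be slightly longer than C8-C4 does not hold: C2-C1 is the shorter bond. The path ends with C2-C1 measuring 1.55 Å at the product end of the path and C8-C4 measuring 1.55 Å.

How far have the bonds come at the saddle point? The two new bonds carry a C2-C1 bond order of 0.42 at the transition state and a C8-C4 bond order of 0.34. Along the four-carbon chain of partner A the structure has a C9-C7 bond order of 1.37, a C2-C9 bond order of 1.45 and a C7-C8 bond order of 1.48. The alkene of partner B has a C1-C4 bond order of 1.32. C2-C1 has made 43% of its change in bond order, and C8-C4 has made 35% of its change in bond order. On average the two forming bonds stand at 39% of their change in bond order. The blind forecast that the transition state would be central does not hold: the saddle point is early.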